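The forecaster in this case saw the structures, the list of bonds that change, the level, the medium and the question asked; it saw no number from the calculation, neither an energy nor a distance nor a bond order. The step is written, with labels on the reacting atoms, as `C[C:3]1=[C:4](c2ccoc2)[CH2:2][C:1](=O)[O:7][CH2:9]1>>C[C:3]([C:4](c1ccoc1)=[CH2:2])=[CH2:9].O=[C:1]=[O:7]`. As drawn, from left to right, this step is a retro-hetero-Diels-Alder loss of carbon dioxide from a 3,6-dihydro-2-pyranone to a diene.

The drawn ring has six members. Going round it from the carbonyl carbon C1, one meets C2, a methylene group, then C4, which bears the furyl group, then C3, which bears the methyl group, then C9, a second methylene group, and finally the ring oxygen O7, which closes the ring back to C1. The carbon-carbon double bond of the ring lies between C3 and C4. Two bonds of the ring break: C2-C1 and C9-O7. C2-C4 rises to a double bond, C3-C9 rises to a double bond, and C4-C3 drops to a single bond. O7-C1 rises to a double bond as well. What leaves is carbon dioxide, built from C1 and its two oxygens, and what stays is the diene `C=C(C)C(=C)c1ccoc1`.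

From these structures the forecaster reasoned toward a barrier, two distances and a position for the transition state. The forecaster reasoned that the cost would lie in stretching two sigma bonds before the new pi bonds and the stable carbon dioxide would give back energy. The forecaster thought that the methyl group and the furyl group would help a little by stabilizing the developing diene. The forecaster judged the carbon-oxygen bond at C9 to be the weaker and more polarizable of the two breaking bonds. Both bonds were expected to stand beyond bonding distance at the transition state and short of full separation, with the carbon-oxygen distance a little shorter than C2-C1. The forecaster assumed the products to be roughly as stable as the reactant in electronic energy, and it concluded that the transition state should sit about midway along the path.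

Turning to the calculation, the level is ωB97M-V/def2-TZVP//B3LYP-D3(BJ)/def2-SVP in the gas phase and the energies are given in electronic energy, unless something else is named; a barrier is counted from the minimum at the reactant end of the path. The computed profile carries a 0.0 kcal/mol reaction energy in electronic energy between the minima at the two ends of the path at ωB97M-V/def2-TZVP//B3LYP-D3(BJ)/def2-SVP in the gas phase. For the ascent, the calculation gives a barrier in electronic energy above the minimum at the reactant end of the path at ωB97M-V/def2-TZVP//B3LYP-D3(BJ)/def2-SVP in the gas phase that comes to 43.0 kcal/mol. The blind forecast of 44.0 kcal/mol for the barrier in electronic energy above the minimum at the reactant end of the path at ωB97M-V/def2-TZVP//B3LYP-D3(BJ)/def2-SVP in the gas phase was 1.0 kcal/mol too high, which counts as a hit. The path runs in one stage.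

The lengths of the two breaking bonds come next. For C2-C1 the optimised structures show a C2-C1 distance of 1.52 Å at the reactant end of the path, then a C2-C1 distance of 1.70 Å at the transition state. The forecast of 2.25 Å for C2-C1 was 0.55 Å too long. The carbon-oxygen bond is the other one to look at. C9-O7 shows a C9-O7 distance of 1.43 Å at the reactant end of the path, then a C9-O7 distance of 2.26 Å at the transition state. The forecast of 2.05 Å for C9-O7 was 0.21 Å too short.

Charges are IAO charges and bond orders are Wiberg bond orders in the IAO basis, at B3LYP-D3(BJ)/def2-SVP. The two breaking bonds carry a bond order of 0.69 for C2-C1 at the transition state and a bond order of 0.25 for C9-O7. Along the carbon chain of the diene, the calculation has a bond order of 1.20 for C2-C4, a bond order of 1.52 for C3-C9 and a bond order of 1.31 for C4-C3. The carbon dioxide unit has a bond order of 1.49 for O7-C1. O7 carries a charge of -0.33 e on O7 at the reactant end of the path, then a charge of -0.45 e on O7 at the transition state. C9 carries a charge of -0.05 e on C9 at the reactant end of the path, then a charge of -0.12 e on C9 at the transition state.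

C2-C1 has covered 28% of the way to its product bond order, and C9-O7 has covered 73% of the way to its product bond order. At the transition state, C9-O7 is further along than C2-C1. The two breaking bonds have made 51% of their change in bond order on average at the transition state. The blind forecast that the transition state would be central holds: this is a central transition state.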